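`C[C:9](=O)[CH:5]1[C:3](=O)[CH:6]1C`

C6-C3 is one of the three ring bonds of the starting molecule, and the opening step breaks it. The molecule is `CC(=O)C1C(=O)C1C`; with labels on the atoms that take part, `C[C:9](=O)[CH:5]1[C:3](=O)[CH:6]1C`. Reading the drawing for myself: there is a three-membered ring made of C5, C3 and C6. C3 is the ring's carbonyl carbon, doubly bonded to an oxygen outside the ring. C5 carries an acetyl group, and C9 is the carbonyl carbon of that acetyl group. C6 carries a methyl group. C5 and C6 each hold one hydrogen. There are two carbonyl groups in the molecule, one in the ring and one hanging off it.

Which bonds change in the first step? In step 1 C6-C9 forms and C6-C3 and C9-C5 break. Set the two drawings side by side. In the reactant the acetyl carbon C9 is bonded to C5; in the product it is bonded to C6, the ring neighbour of C5. The ring bond between C6 and the carbonyl carbon C3 is gone in the product, and with it the ring. C5-C3 rises to a double bond in the drawn product.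

The product is `CC(=O)C(C)C=C=O`, with labels `C[C:9](=O)[CH:6](C)[CH:5]=[C:3]=O`. What I read off it: an open chain, no ring. C3 has two double bonds, one to its oxygen and one to C5, which makes a ketene unit. C5 holds one hydrogen and is bonded to C6. C6 is a saturated carbon with four different neighbours: C5, the methyl group, the acetyl carbon C9 and one hydrogen. The acetyl group itself looks unchanged in the drawing: C9 has its methyl group and its oxygen on both sides of the step.

Now the third picture, the saddle point. The reacting atoms C6, C3, C5 and C9 form a ring of four atoms there. C9 has one bond to give up and one to make, and both partners belong to that ring. How far has each of the three bonds come? One definition to keep with these notes: the charges are IAO charges and the bond orders are of Wiberg's kind, in the IAO basis, at B3LYP-D3(BJ)/def2-SVP on the data set's geometries. The optimised structure has lengths of 1.59 Å for C6-C3 and 1.73 Å for C9-C5 and 1.69 Å for C6-C9 at the saddle point of step 1. The calculation finds C6-C3 with a bond order of 0.74, C9-C5 with a bond order of 0.61 and C6-C9 with a bond order of 0.65. The remaining bond of the four-atom ring comes out as C5-C3 with a bond order of 1.22.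

An atom keeps its label through the whole chain. Among like atoms of a molecule, which one carries a label on is our convention, no finding.

On to the second step, whose reactant is `C[C:9](=O)[CH:6](C)[CH:5]=[C:3]=O`. In the drawing C9, C6, C5 and C3 stand in a row, C9 and C3 being the outer two. What changes here? In step 2 C3-C9 forms and C9-C6 breaks. The acetyl carbon is bonded to the saturated carbon C6 in the reactant and to the ketene carbon C3 in the product. C3-C5 drops to a single bond and C5-C6 rises to a double bond between the two drawings.

The product is `C/C=C\C(=O)C(C)=O`, with labels `C[C:9](=O)[C:3](=O)/[CH:5]=[CH:6]\C`. Read off it: C9 and C3 are neighbours, two carbonyl carbons side by side, each with its own oxygen. C9 has its methyl group, as in the reactant of this step. C3 has one double bond, to oxygen, and single bonds to C9 and C5. C5 and C6 make up an alkene, each with one hydrogen, and C6 holds the methyl group. The slashes in the drawing give this double bond its Z form. The ketene unit is gone.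

The saddle point of this step is a ring of four atoms too: the reacting atoms are C9, C6, C5 and C3. How long are the two bonds to C9 there, and what bond order does each have? In the computed geometry I find lengths of 2.11 Å for C9-C6 and 2.04 Å for C3-C9 at the saddle point of step 2. In bond-order terms the structure shows C9-C6 with a bond order of 0.37 and C3-C9 with a bond order of 0.33. The other two bonds of the ring appear as C3-C5 with a bond order of 1.22 and C5-C6 with a bond order of 1.24.

From the first structure to the last, by the labels: C3-C9 is there at the end and was not at the start; C6-C3 and C9-C5 were there at the start and are not at the end; C6-C9 forms and breaks again on the way.

How high do the two saddle points lie?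

A barrier counts from the molecule before its step, optimised on its own; all energies are electronic energies, without zero-point or thermal corrections, at B3LYP-D3/TZVP in the gas phase. From the RGD1 data set come the energies, at B3LYP-D3/TZVP; from us the bond orders and charges, at B3LYP-D3(BJ)/def2-SVP on its geometries; the set tied each saddle point to its reaction by a trained classifier and reports no path followed from any of them at a DFT level. The data set lists steps 1 and 2 in the opposite direction: there the side told here as the reactant is listed as the product, and the barrier told here is counted from the data set's own energies of the saddle point and of that side.

The data set computed each step by itself, as a separate entry. Laying them end to end is our doing: one entry's product is the next entry's reactant, and its energies in the two entries agree within 0.05 kcal/mol. Nothing in the numbers says that a molecule would take this road. The profile in kcal/mol, heights counted from the starting molecule: step 1, a barrier of 58.6 to a saddle point at 58.6, product at -19.0; step 2, a barrier of 72.4 to a saddle point at 53.4, product at -21.5.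

On the barriers: the largest barrier, 72.4 kcal/mol, is step 2's, and no rise to a later saddle point is larger: judged by electronic energy, step 2 is the slowest step of this chain. Worth flagging in these notes: the highest point of this chain, the saddle point of step 1, does not belong to its slowest step: the largest barrier is step 2's. The bookkeeping for the second step: the product of step 1 lies 19.0 kcal/mol below the starting molecule; step 2's barrier is 72.4 kcal/mol; so its saddle point lies 53.4 kcal/mol above the starting molecule. For the closing side: this chain ends 21.5 kcal/mol below the starting molecule. For the top of the profile: no point of this chain lies higher than the saddle point of step 1, 58.6 kcal/mol above the starting molecule.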